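Study notes, one step. The forecaster's first thought on seeing the structures was a question: where would the silicon end up, and what would the chain between oxygen and nitrogen have to do to let it get there? Here is the drawing: `C/[N:3]=[CH:6]/[CH:2]=[CH:8]\[O:5][Si:7](C)(C)C(F)F>>C[N:3](/[CH:6]=[CH:2]\[CH:8]=[O:5])[Si:7](C)(C)C(F)F`. As drawn, from left to right, this step is a 1,5-shift of a silyl group from oxygen to nitrogen.

Reading the left side from the nitrogen end: N3 carries a methyl group and is double-bonded to C6. C6 is joined by a single bond to C2, C2 is double-bonded to C8, and C8 carries O5. O5 carries Si7, which also bears two methyl groups and a difluoromethyl group. On the right side, Si7 sits on N3 and the chain ends in a carbonyl at C8. So the drawing settles the connectivity: N3-Si7 forms and O5-Si7 breaks. As drawn, C6-C2 rises to a double bond and C8-O5 rises to a double bond. N3-C6 drops to a single bond and C2-C8 drops to a single bond.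

The forecaster pictured silicon passing through a pentacoordinate arrangement close to a trigonal bipyramid. The forecaster assumed the leaving oxygen and the incoming nitrogen would take the two axial positions. The forecaster reasoned that the difluoromethyl group would pull electron density from silicon and make it more willing to accept a fifth ligand. That should lower the cost of reaching the hypervalent arrangement. The methyl group on nitrogen was thought to keep that atom nucleophilic enough to attack silicon. The forecaster argued that the conjugated chain would let charge flow from nitrogen to oxygen during the shift. A silicon-oxygen bond was thought to be stronger than a silicon-nitrogen bond, so the forecaster expected the step to run somewhat uphill. Push-pull conjugation in the product should offset part of that cost. The hypervalent silicon should keep both partial bonds at comparable, intermediate lengths. The forecaster concluded that the transition state would be central. The forecaster concluded with a figure for the barrier and a length for each of the two partial bonds.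

Now the calculation, starting with the saddle point itself, which has a single imaginary frequency of 59i cm-1. Along that motion, N3-Si7 makes up 31% of the stretching of the two forming and breaking bonds in the imaginary mode, and O5-Si7 makes up 69% of the stretching of the two forming and breaking bonds in the imaginary mode.

Next, the geometry around silicon. On the oxygen side, the optimised structures give O5-Si7 measuring 1.73 Å at the reactant end of the path and O5-Si7 measuring 1.93 Å at the transition state. The forecast of 1.95 Å for O5-Si7 came out 0.02 Å too long, which counts as a hit. On the nitrogen side, the path ends with N3-Si7 measuring 1.82 Å at the product end of the path. Back at the saddle point, the same bond shows N3-Si7 measuring 1.96 Å at the transition state, and the forecast of 2.15 Å for N3-Si7 came out 0.19 Å too long.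

How high is the climb? What follows is electronic energy at ωB97M-V/def2-TZVP on geometries from B3LYP-D3(BJ)/def2-SVP in the gas phase wherever nothing else is named, with each barrier counted from the minimum at the reactant end of the path. For this step the calculation gives a 7.0 kcal/mol barrier in electronic energy above the minimum at the reactant end of the path at ωB97M-V/def2-TZVP//B3LYP-D3(BJ)/def2-SVP in the gas phase. The blind forecast of 23.0 kcal/mol for the barrier in electronic energy above the minimum at the reactant end of the path at ωB97M-V/def2-TZVP//B3LYP-D3(BJ)/def2-SVP in the gas phase came out 16.0 kcal/mol too high. The step as drawn also carries a reaction energy in electronic energy between the minima at the two ends of the path at ωB97M-V/def2-TZVP//B3LYP-D3(BJ)/def2-SVP in the gas phase that comes to 5.1 kcal/mol.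

What remains is the electronic picture at the saddle point. The bond orders are of Wiberg's kind, in the IAO basis and the charges are IAO charges, at B3LYP-D3(BJ)/def2-SVP. The two bonds to silicon show an N3-Si7 bond order of 0.56 at the transition state and an O5-Si7 bond order of 0.42. Inside the carbon chain the optimised structure has a C6-C2 bond order of 1.33 and a C2-C8 bond order of 1.43. The two bonds from the chain to its end atoms have an N3-C6 bond order of 1.53 and a C8-O5 bond order of 1.38.

Then the charges, in pairs, one atom at a time. Silicon goes with 1.24 e on Si7 at the reactant end of the path and 1.18 e on Si7 at the transition state. The oxygen pair is -0.53 e on O5 at the reactant end of the path and -0.48 e on O5 at the transition state. The nitrogen pair is -0.27 e on N3 at the reactant end of the path and -0.29 e on N3 at the transition state.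

Last question for these notes: how far has the step come at the saddle point? N3-Si7 has covered 66% of the way to its product bond order, and O5-Si7 has covered 42% of the way to its product bond order. On average the two forming and breaking bonds stand at 54% of their change in bond order, with a synchronicity of 0.77 at the transition state. As for the overall position along the path, the blind forecast that the transition state would be central holds: this is a central transition state.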